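`COC(=O)C[C:5]([N:7](C)[CH2:9][CH:3]=[CH2:2])=[CH2:4]`

What does exchanging the (methoxycarbonyl)methyl group on C5 for a 2-pyridyl group do to the barrier and the transition state of this rearrangement?

The (methoxycarbonyl)methyl member starts from `COC(=O)C[C:5]([N:7](C)[CH2:9][CH:3]=[CH2:2])=[CH2:4]` and the 2-pyridyl member from `C[N:7]([CH2:9][CH:3]=[CH2:2])[C:5](c1ccccn1)=[CH2:4]`. In both, N7 carries a methyl group and an allyl chain C9-C3-C2, and N7 is bonded to C5, which is doubly bound to C4. C4-C2 forms and N7-C9 breaks, and the reacting atoms make up a ring of six atoms, a chair at the transition state. Meanwhile C4-C5 drops to a single bond, C5-N7 rises to a double bond, C3-C2 drops to a single bond and C9-C3 rises to a double bond. The group that varies sits on C5, an atom of that ring. In the 2-pyridyl member a ring carbon is bonded directly to C5; in the other member a methylene stands between C5 and the ester group.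

The forecaster reasoned that groups able to delocalize electron density at C5 should stabilize the transition state most. The 2-pyridyl ring should conjugate with the changing bonds and spread the electronic deficit over its ring system. The forecaster argued that the methylene would insulate the ester group from C5. The forecaster concluded that the 2-pyridyl member would have the lower barrier. The forecaster guessed a value for the gap as well.

Energies are given in electronic energy at ωB97M-V/def2-TZVP//B3LYP-D3(BJ)/def2-SVP in the gas phase, unless something else is named, and a barrier is counted from the minimum at the reactant end of the path. The blind forecast that the 2-pyridyl member would have the lower barrier holds: the barrier in electronic energy above the minimum at the reactant end of the path at ωB97M-V/def2-TZVP//B3LYP-D3(BJ)/def2-SVP in the gas phase for the (methoxycarbonyl)methyl member, 39.2 kcal/mol, is higher than that for the 2-pyridyl member, 32.8 kcal/mol. Next, the size of the difference: the blind forecast of 2.5 kcal/mol for the gap by which the 2-pyridyl member would lie below the other, both barriers taken in electronic energy above the minimum at the reactant end of the path at ωB97M-V/def2-TZVP//B3LYP-D3(BJ)/def2-SVP in the gas phase, came out 3.9 kcal/mol too small. From one member to the other, the barrier in electronic energy above the minimum at the reactant end of the path at ωB97M-V/def2-TZVP//B3LYP-D3(BJ)/def2-SVP in the gas phase of the (methoxycarbonyl)methyl member lies 6.4 kcal/mol above that of the 2-pyridyl member.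

Now to the two transition states. Bond orders are Wiberg bond orders in the IAO basis, at B3LYP-D3(BJ)/def2-SVP. C4-C2 is the new bond, and C4 is joined to C5. In the calculation, C4-C2 at the transition state of the 2-pyridyl member, 2.13 Å, is shorter than that bond at the transition state of the (methoxycarbonyl)methyl member, 2.24 Å. In terms of bond order, the share of its change in bond order that C4-C2 has made at the transition state of the (methoxycarbonyl)methyl member, 39%, is smaller than that at the transition state of the 2-pyridyl member, 45%. The bond that breaks is N7-C9, and N7 is the other neighbour of C5. For this bond, N7-C9 at the transition state of the (methoxycarbonyl)methyl member, 2.01 Å, is longer than that bond at the transition state of the 2-pyridyl member, 1.94 Å, and the share of its change in bond order that N7-C9 has made at the transition state of the (methoxycarbonyl)methyl member, 54%, is larger than that at the transition state of the 2-pyridyl member, 48%. Within the 2-pyridyl member, N7-C9 and C4-C2 are about equally far along at the transition state of the 2-pyridyl member. Along the path, the transition state is central in both members. At the product end, the reaction energy in electronic energy between the minima at the two ends of the path at ωB97M-V/def2-TZVP//B3LYP-D3(BJ)/def2-SVP in the gas phase for the 2-pyridyl member, -11.1 kcal/mol, is lower than that for the (methoxycarbonyl)methyl member, -7.0 kcal/mol.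

Does the N7-C9 distance at the transition state go along with the barrier here?

In this pair the lower barrier in electronic energy above the minimum at the reactant end of the path at ωB97M-V/def2-TZVP//B3LYP-D3(BJ)/def2-SVP in the gas phase goes with the shorter N7-C9 distance at the transition state.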